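The first thing a forecaster would want to know on seeing these two structures is where the silicon ends up. The step as drawn is `C[C:1](=[O:6])[C@@H:2](C(F)(F)F)[SiH:7](C)C>>C/[C:1]([O:6][SiH:7](C)C)=[CH:2]/C(F)(F)F`.

On the left, C2 carries a hydrogen, the trifluoromethyl group and the dimethylsilyl group through Si7. C2 is also joined to C1, the carbon of a ketone, which bears a methyl group and the double-bonded O6. On the right, Si7 stands on O6, C2 keeps its hydrogen and its trifluoromethyl group, and C1 and C2 share a double bond. The Si7-O6 bond forms and the Si7-C2 bond breaks. C2-C1 rises to a double bond and C1-O6 drops to a single bond.

The step drawn here, read from left to right, is a 1,3-shift of a silyl group from carbon to oxygen.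

What should the atoms do on the way across? The forecaster pictured Si7, C2, C1 and O6 drawn into a ring at the transition state. It thought silicon would be pentacoordinate there, keeping its two methyl groups and its hydrogen while holding partial bonds to C2 and O6. The forecaster reasoned that silicon would tolerate such expanded coordination. It reasoned that the strong new bond to oxygen would carry the step downhill.

How high should the climb be? The forecaster thought the cyclic geometry would cost energy. It reasoned that the trifluoromethyl group would make the shift easier by stabilizing negative charge on C2 as the silicon-carbon bond loosened. The barrier was expected to lie below that of an unactivated case.

What should the saddle point look like? The forecaster expected the silicon-carbon bond to be stretched beyond a normal single bond. It expected the silicon-oxygen bond to be still long. Both bonds should be partly advanced at that point, and the step should be downhill. The forecaster concluded that the transition state would be central.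

Now to the calculation, and to the saddle point itself. The optimised structure on this path has a single imaginary frequency of 395i cm-1.

Where does the bond to carbon stand there? The path begins with Si7-C2 at 1.94 Å at the reactant end of the path. At the saddle point the calculation has Si7-C2 at 2.35 Å at the transition state, and the forecast of 2.30 Å for Si7-C2 came out 0.05 Å too short, which counts as a hit.

And the bond to oxygen? The path ends with Si7-O6 at 1.70 Å at the product end of the path. The saddle point has Si7-O6 at 1.97 Å at the transition state. The forecast of 2.00 Å for Si7-O6 came out 0.03 Å too long, which counts as a hit.

Now the bonding itself, and the charges. The charges are IAO charges and the bond orders are of Wiberg's kind, in the IAO basis, at B3LYP-D3(BJ)/def2-SVP. The saddle point has a bond order of 0.41 for Si7-O6 at the transition state and a bond order of 0.36 for Si7-C2. Around C1, the same structure has a bond order of 1.22 for C2-C1 and a bond order of 1.49 for C1-O6. Measured against the two ends of the path, Si7-O6 stands at 55% of its change in bond order, and Si7-C2 stands at 56% of its change in bond order. On average the two forming and breaking bonds stand at 55% of their change in bond order.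

Where, then, does the saddle point sit on the path? The blind forecast that the transition state would be central holds: the saddle point is central.

How do the two bonds compare with each other? Si7-C2 and Si7-O6 are about equally far along at the transition state. The vibration that crosses the saddle can be read the same way: Si7-C2 makes up 67% of the stretching of the two forming and breaking bonds in the imaginary mode, and Si7-O6 makes up 33% of the stretching of the two forming and breaking bonds in the imaginary mode.

What happens to the charges at the two ends of the new bond? For silicon, the path begins with Si7 with a charge of 0.96 e at the reactant end of the path, and the saddle point has Si7 with a charge of 1.05 e at the transition state. For the oxygen, the path begins with O6 with a charge of -0.39 e at the reactant end of the path, and the saddle point has O6 with a charge of -0.44 e at the transition state.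

That leaves the energy of the step. The level is ωB97M-V/def2-TZVP//B3LYP-D3(BJ)/def2-SVP in the gas phase and the energies are given in enthalpy, unless something else is named; a barrier is counted from the minimum at the reactant end of the path. Across the whole shift, the calculation arrives at a reaction energy in enthalpy between the minima at the two ends of the path at ωB97M-V/def2-TZVP//B3LYP-D3(BJ)/def2-SVP in the gas phase that comes to -9.7 kcal/mol.

Does a surrounding continuum move the barrier? Going from the gas phase to a conductor-like polarizable continuum model of acetonitrile at B3LYP-D3(BJ)/def2-SVP, in electronic energy, moves the barrier, counted from the reactant at its lowest located minimum, by 0.3 kcal/mol, which counts as about the same, and going from the gas phase to the SMD (solvation model based on density) continuum model of acetonitrile at B3LYP-D3(BJ)/def2-SVP, in electronic energy, moves the barrier, counted from the reactant at its lowest located minimum, by 0.7 kcal/mol, which counts as about the same. Going from the gas phase to a conductor-like polarizable continuum model of toluene at B3LYP-D3(BJ)/def2-SVP, in electronic energy, moves the barrier, counted from the reactant at its lowest located minimum, by 0.1 kcal/mol, which counts as about the same, and going from the gas phase to the SMD (solvation model based on density) continuum model of toluene at B3LYP-D3(BJ)/def2-SVP, in electronic energy, moves the barrier, counted from the reactant at its lowest located minimum, by 0.2 kcal/mol, which counts as about the same.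

How high, then, is the climb itself? In the calculation, with the saddle point and the minima on both sides kept as optimised at B3LYP-D3(BJ)/def2-SVP, the barrier in enthalpy above the minimum at the reactant end of the path in the gas phase comes to 31.9 kcal/mol at B3LYP-D3(BJ)/def2-SVP, 28.4 kcal/mol at PBE0-D3(BJ)/def2-TZVP, 33.7 kcal/mol at ωB97X-D/6-311+G(d,p), 31.4 kcal/mol at ωB97X-D/def2-TZVP and 28.3 kcal/mol at ωB97M-V/def2-TZVP. The blind forecast of 28.0 kcal/mol for the barrier in enthalpy above the minimum at the reactant end of the path at ωB97M-V/def2-TZVP//B3LYP-D3(BJ)/def2-SVP in the gas phase came out 0.3 kcal/mol too low, which counts as a hit.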